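`CC[N:3]=[N+:2]=[N-:4].C[C:8]#[C:9]c1ccccn1>>CC[n:3]1[n:2][n:4][c:8](C)[c:9]1-c1ccccn1` is the ethyl member and `C=C[N:3]=[N+:2]=[N-:4].C[C:8]#[C:9]c1ccccn1>>C=C[n:3]1[n:2][n:4][c:8](C)[c:9]1-c1ccccn1` is the vinyl member. As drawn, from left to right, either reaction is a 1,3-dipolar cycloaddition of an azide to an alkyne.

Both reactions use the same alkyne: a pyridine ring whose carbon next to the ring nitrogen carries C9, with C9 triple-bonded to C8 and a methyl group on C8. Both also use an organic azide, a straight chain of three nitrogens in which N2 stands in the middle, N4 is the free end and N3 is the nitrogen that carries the group. The new ring closes the same way in each case: N3-C9 forms and N4-C8 forms, so two new bonds join the partners, and no bond breaks. C9-C8, the triple bond of the alkyne, ends as a bond inside the new ring. The one thing changed is the group on N3. In the ethyl member it is a saturated two-carbon chain; in the vinyl member it is a two-carbon chain with a carbon-carbon double bond. That group sits directly on N3, an atom that gains a bond. Each product is a triazole, a five-membered ring of N3, N2, N4, C8 and C9, with the pyridine ring on C9 and the methyl group on C8.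

The geometries come from the gas phase for both media; the barriers are given in electronic energy, all of them at B3LYP-D3(BJ)/def2-SVP; gaps of 1.0 kcal/mol or less are left uncalled; either member's barrier starts from the separated molecules. In the gas phase the barrier is 12.1 kcal/mol for the ethyl member and 13.2 kcal/mol for the vinyl member, a gap of 1.1 kcal/mol with the ethyl member as the lower. In a conductor-like polarizable continuum model of toluene the calculation gives 14.3 kcal/mol for the ethyl member and 15.1 kcal/mol for the vinyl member, a gap of 0.8 kcal/mol: too close to call. The change from the gas phase to the conductor-like model of toluene moves the ethyl member's barrier by +2.2 kcal/mol and the vinyl member's by +1.9 kcal/mol; the gap between the two, counted as the vinyl member's barrier less the ethyl member's, changes from +1.1 kcal/mol to +0.8 kcal/mol, by 0.3 kcal/mol. For the 420 pairs counted in this class, which 327 reactions make up, the sizes of the moves have these medians: 1.2 kcal/mol for a barrier, 0.2 kcal/mol for a gap; for eight of ten gaps the move is 0.5 kcal/mol or less; of the 226 pairs whose gap is called in the gas phase, the order in the conductor-like model of toluene is the same in 201, the reverse in none and too close to call in 25; this pair is among those counted. When a further pair of the class is taken up, the gap in the conductor-like model of toluene is estimated as the gap in the gas phase, plus or minus 0.5 kcal/mol in eight cases of ten; a barrier by itself moves by 1.2 kcal/mol in the median, at least twice as far as a gap (0.2 kcal/mol); these numbers leave aside how near the continuum model comes to the truth. This pair's gap moves by 0.3 kcal/mol, within the allowance of 0.5 kcal/mol; the order of the two is called in the gas phase and too close to call in the conductor-like model of toluene.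

How often such an estimate holds was counted on some computed cases of the class; for further cases it may hold less often.

With the geometries unchanged, a better level, ωB97M-V/def2-TZVP, gives gas-phase barriers of 18.4 kcal/mol for the ethyl member and 20.3 kcal/mol for the vinyl member.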